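Groups at the reacting atoms in `CC[S@@:9]([S:1][CH2:4]C)=[O:6]>>C[CH:4]=[S:1].CC[S:9][OH:6]`: an ethyl group sits on S9, a methyl group on C4. As drawn, from left to right, this step is a syn elimination of a thiosulfinate over five centres, giving a thiocarbonyl compound and a sulfenic acid. In `C[CH2:4][S:1][S@@:9](=[O:6])CC`, S9 also carries O6 as a doubly bonded oxygen and is a stereocentre, and S1 links it to C4, which holds H4 and one further hydrogen. H4 passes from C4 to O6: the H4-C4 bond breaks and the H4-O6 bond forms. The S1-S9 bond breaks as well. At the saddle point H4, C4, S1, S9 and O6 form a ring of five atoms. C4-S1 rises to a double bond in the thiocarbonyl product `CC=S`. S9-O6 drops to a single bond in the sulfenic acid `CC[S:9][OH:6]`, where S9 has two neighbours and is no stereocentre. The zero of every barrier is the reactant at its lowest located minimum; no structure was relaxed in a solvent model: each such model acts on the gas-phase geometries as they are; the level is B3LYP-D3(BJ)/def2-SVP throughout, and the kind of energy is electronic. This step has a barrier of 17.6 kcal/mol in the gas phase and one of 18.8 kcal/mol in a conductor-like polarizable continuum model of acetonitrile, a shift of +1.2 kcal/mol with the change of medium. With 89 steps of this class counted, the shifts centre on a median of +0.9 kcal/mol, with eight of ten inside +0.1 kcal/mol to +1.5 kcal/mol; this step is one of the counted; it lies within that span. Turning to a further step of this class, the class's rule gives that step's barrier in the conductor-like model of acetonitrile as the one in the gas phase plus 0.9 kcal/mol, plus or minus 0.8 kcal/mol (so far does the span reach from its median); what the margin covers is the shift's spread among the counted steps, not a model's error; with 0.8 kcal/mol of margin on 0.9 kcal/mol, eight cases of ten share the sign of the shift, while its size runs from +0.1 kcal/mol to +1.5 kcal/mol. This step's barrier by the rule is 17.6 kcal/mol plus 0.9 kcal/mol, which is 18.5 kcal/mol, beside 18.8 kcal/mol computed in the conductor-like model of acetonitrile, so that 0.3 kcal/mol lies between the two, inside the margin; without the 0.9 kcal/mol of the rule the gap is 1.2 kcal/mol. The def2-SVP basis is too small for the bonds of oxidised sulfur. B3LYP-D3(BJ)/def2-SVP puts this step's gas-phase barrier too low: on the same geometries ωB97M-V/def2-TZVP gives 27.8 kcal/mol.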